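`C=[C:5](/[N:3]=[C:9](/C)[NH2:7])[CH2:6]C`

Bonds to begin with. C6-H7 forms. N7-H7 breaks. C6-C5 breaks. That is one new bond and two broken ones, all in the same step.

I start from `C=[C:5](/[N:3]=[C:9](/C)[NH2:7])[CH2:6]C`. C5 carries a terminal methylene group, the ethyl group through C6, and N3. N3 is doubly bonded to C9. C9 carries a methyl group and the amino nitrogen N7, and H7 sits on N7.

Now I move H7. It leaves N7 and goes to C6. C6 lets go of C5 and takes its methyl group along. That fragment is ethane, `C[CH3:6]`.

What remains? N7 has given up a hydrogen, and C9-N7 rises to a double bond. C9-N3 drops to a single bond. C5 has given up the ethyl group, and C5-N3 rises to a double bond. C5 now holds two double bonds, one to N3 and one to the methylene carbon. The second product is `[H]/[N:7]=[C:9](\C)[N:3]=[C:5]=C`.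

I count the atoms that take part: H7, N7, C9, N3, C5, C6. At the saddle point the reacting atoms form a ring of six atoms.

Now the questions. How high is the barrier for this step? What does the number look like when other levels are applied to the same structures? What is the reaction energy?

The convention comes next: barriers are counted from the minimum at the reactant end of the path; unless something else is named they are given in electronic energy, in the gas phase, at B3LYP-D3(BJ)/def2-SVP.

I take the geometry's own level and find a barrier in electronic energy above the minimum at the reactant end of the path at B3LYP-D3(BJ)/def2-SVP in the gas phase that comes to 70.9 kcal/mol. For the ends of the path the calculation has a reaction energy in electronic energy between the minima at the two ends of the path at B3LYP-D3(BJ)/def2-SVP in the gas phase that comes to 32.5 kcal/mol.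

Next level. Here I get a barrier in electronic energy above the minimum at the reactant end of the path at M06-2X/def2-TZVP//B3LYP-D3(BJ)/def2-SVP in the gas phase that comes to 75.0 kcal/mol. As for the shift, in electronic energy in the gas phase, the change from B3LYP-D3(BJ)/def2-SVP to M06-2X/def2-TZVP//B3LYP-D3(BJ)/def2-SVP raises the barrier, counted from the minimum at the reactant end of the path, by 4.0 kcal/mol. The two ends are separated by a reaction energy in electronic energy between the minima at the two ends of the path at M06-2X/def2-TZVP//B3LYP-D3(BJ)/def2-SVP in the gas phase that comes to 32.8 kcal/mol.

The remaining level. The computed result is a barrier in electronic energy above the minimum at the reactant end of the path at ωB97M-V/def2-TZVP//B3LYP-D3(BJ)/def2-SVP in the gas phase that comes to 75.5 kcal/mol. The ends of the path come with a reaction energy in electronic energy between the minima at the two ends of the path at ωB97M-V/def2-TZVP//B3LYP-D3(BJ)/def2-SVP in the gas phase that comes to 32.8 kcal/mol. As for its shift, in electronic energy in the gas phase, the change from B3LYP-D3(BJ)/def2-SVP to ωB97M-V/def2-TZVP//B3LYP-D3(BJ)/def2-SVP raises the barrier, counted from the minimum at the reactant end of the path, by 4.6 kcal/mol.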